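All that lay on the table for this forecast were the two structures, the bonds that change, the level and the medium; no number from the calculation was in sight. The step, with its reacting atoms labelled, is `COC(=O)C[N+:7](=[CH2:1])[O-:2].COCC[C:5]#[CH:9]>>COCC[C:5]1=[CH:9][CH2:1][N:7](CC(=O)OC)[O:2]1`.

The step drawn here, read from left to right, is a 1,3-dipolar cycloaddition of a nitrone to an alkyne.

Partner A is `[CH2:1]=[N+:7]([O-:2])CC(=O)OC`, which bears C1, O2 and N7, and partner B is `[CH:9]#[C:5]CCOC`, which bears C5 and C9. In partner A, C1 is a methylene end double-bonded to N7, which bears the formal plus charge. O2 carries the formal minus charge on N7, and a methylene group links N7 to the ester group. In partner B, C9 is the terminal carbon of the triple bond, and C5 carries the chain with the ether oxygen. Two bonds form, C1-C9 and O2-C5, and a five-membered ring closes through C1, N7, O2, C5 and C9. C1-N7 drops to a single bond, and C5 and C9 stay joined by a double bond in the ring.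

The forecaster reasoned that overlap at C1 would be largest and that the terminal carbon C9 would be open to attack. It expected C1-C9 to be the shorter of the two forming bonds at the transition state. It reasoned that O2-C5 would trail because C5 carries the chain. The forecaster judged that both forming bonds would stay long at the transition state and that this point would be early. For the barrier, the forecaster thought an alkyne would react a little more slowly than a comparable alkene. It assumed that the ether chain would do little either way. It also assumed that the ester would be too remote to count for much. The forecaster reasoned that a nitrone with no substituent on its carbon would be among the most reactive of its kind. It concluded with one figure for the climb.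

Now the calculation. The path has a single stage. The optimised structure places C1-C9 at 2.16 Å at the transition state. The forecast of 2.20 Å for C1-C9 is 0.04 Å longer than the calculated value and counts as a hit. The closed ring shows C1-C9 at 1.51 Å at the product end of the path. For the bond to oxygen, the computed saddle point has O2-C5 at 2.20 Å at the transition state. The forecast of 2.42 Å for O2-C5 is 0.22 Å longer than the calculated value. The closed ring shows O2-C5 at 1.37 Å at the product end of the path.

A word on the yardstick for what comes next: bond orders are Wiberg bond orders in the IAO basis and charges are IAO charges, at B3LYP-D3(BJ)/def2-SVP. The two new bonds show a C1-C9 bond order of 0.36 at the transition state and an O2-C5 bond order of 0.27. Within the two partners stand a C1-N7 bond order of 1.39, a C9-C5 bond order of 2.50 and an N7-O2 bond order of 1.22. C1-C9 stands at 35% of its change in bond order, and O2-C5 stands at 25% of its change in bond order. On average the two forming bonds stand at 30% of their change in bond order. The step is rated at a synchronicity of 0.84 at the transition state. The blind forecast that the transition state would be early holds: this is an early transition state.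

The charges are the next thing a chemist would look at on these atoms. On partner A, C1 carries a charge of -0.25 e on C1 at the reactant end of the path and a charge of -0.18 e on C1 at the transition state. O2 carries a charge of -0.51 e on O2 at the reactant end of the path and a charge of -0.46 e on O2 at the transition state. On partner B, C9 carries a charge of -0.26 e on C9 at the reactant end of the path and a charge of -0.27 e on C9 at the transition state. C5 carries a charge of -0.02 e on C5 at the reactant end of the path and a charge of 0.03 e on C5 at the transition state. The two molecules as wholes show a net charge of 0.00 e on partner A at the transition state and a net charge of 0.00 e on partner B at the transition state.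

Energy comes next, and energies are given in electronic energy at ωB97M-V/def2-TZVP//B3LYP-D3(BJ)/def2-SVP in the gas phase and a barrier is counted from the separated molecules, unless something else is named. Reaching the saddle point asks each partner to change shape. The electronic distortion energy of partner B at B3LYP-D3(BJ)/def2-SVP in the gas phase, 10.4 kcal/mol, is smaller than that of partner A, 13.5 kcal/mol. Against that stands an electronic interaction energy of -21.5 kcal/mol between the two distorted partners at the transition state at B3LYP-D3(BJ)/def2-SVP in the gas phase. For the whole step, the calculation reports a reaction energy of -54.7 kcal/mol at ωB97M-V/def2-TZVP//B3LYP-D3(BJ)/def2-SVP in the gas phase, in electronic energy, between the separate, relaxed molecules of the two sides. The climb comes out first as a barrier of 2.5 kcal/mol at B3LYP-D3(BJ)/def2-SVP in the gas phase, in electronic energy, above the separated molecules. A second reckoning on the same geometry gives a barrier of 9.5 kcal/mol at ωB97M-V/def2-TZVP//B3LYP-D3(BJ)/def2-SVP in the gas phase, in electronic energy, above the separated molecules. The blind forecast of 17.0 kcal/mol for the barrier in electronic energy above the separated molecules at ωB97M-V/def2-TZVP//B3LYP-D3(BJ)/def2-SVP in the gas phase lies 7.5 kcal/mol over the calculated value.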